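Look first at what is drawn: `C[S@:3](=[O:7])[C:5]1(C#N)CC[CH2:9]1>>C[S:3][OH:7].N#C[C:5]1=[CH:9]CC1`. The ring in the reactant is four-membered, and one ring carbon bears both a cyano group and a sulfoxide sulfur. That carbon is C5, and its sulfur is S3, which also holds a methyl group and the oxygen O7. The ring neighbour C9 carries H9. As drawn, from left to right, this step is a sulfoxide syn elimination. Reading the drawing, H9-C9 breaks, H9-O7 forms, C5-S3 breaks, S3-O7 drops to a single bond, and C9-C5 rises to a double bond. One product is `CSO` and the other is `N#CC1=CCC1`.

What should that cost? The forecaster reasoned that the cyano group on C5 would stabilise the negative charge building up there. It thought the carbon-sulfur bond at this fully substituted carbon would be weak. It expected these effects to bring the barrier below that of a plain alkyl sulfoxide. A hydrogen transfer joined to carbon-sulfur cleavage should still have its price.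

And the overall balance? The forecaster reasoned that the bonds traded would come close to cancelling in an open chain. It expected the double bond inside the small ring to add cost. Conjugation with the cyano group should win a little back. The forecaster concluded that the step would end uphill in electronic energy.

Now for the calculation. The setting, unless another is named: electronic energy, ωB97M-V/def2-TZVP//B3LYP-D3(BJ)/def2-SVP, the gas phase, with a barrier measured from the reactant at its lowest located minimum. On that footing the step needs a barrier that comes to 37.7 kcal/mol in electronic energy above the reactant at its lowest located minimum at ωB97M-V/def2-TZVP//B3LYP-D3(BJ)/def2-SVP in the gas phase. The blind forecast of 27.0 kcal/mol for the barrier in electronic energy above the reactant at its lowest located minimum at ωB97M-V/def2-TZVP//B3LYP-D3(BJ)/def2-SVP in the gas phase came out 10.7 kcal/mol too low.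

Where the count starts is a choice of its own. A second starting point sits on the path itself, and from there the calculation reports a barrier that comes to 37.7 kcal/mol in electronic energy above the minimum at the reactant end of the path at ωB97M-V/def2-TZVP//B3LYP-D3(BJ)/def2-SVP in the gas phase.

The same structures can also go through other methods. One set of structures, the saddle point and the minima on both sides as optimised at B3LYP-D3(BJ)/def2-SVP, gives a barrier in electronic energy above the reactant at its lowest located minimum in the gas phase of 23.4 kcal/mol at B3LYP-D3(BJ)/def2-SVP, 26.6 kcal/mol at B3LYP/6-31G(d), 31.2 kcal/mol at M06-2X/6-311+G(d,p), 31.9 kcal/mol at ωB97X-D/6-311+G(d,p) and 37.7 kcal/mol at ωB97M-V/def2-TZVP. Line by line, set against B3LYP-D3(BJ)/def2-SVP, B3LYP/6-31G(d)//B3LYP-D3(BJ)/def2-SVP raises the barrier, counted from the reactant at its lowest located minimum, by 3.2 kcal/mol; both barriers are in electronic energy in the gas phase. For the next method, set against B3LYP-D3(BJ)/def2-SVP, M06-2X/6-311+G(d,p)//B3LYP-D3(BJ)/def2-SVP raises the barrier, counted from the reactant at its lowest located minimum, by 7.8 kcal/mol; both barriers are in electronic energy in the gas phase. And for the third, set against B3LYP-D3(BJ)/def2-SVP, ωB97X-D/6-311+G(d,p)//B3LYP-D3(BJ)/def2-SVP raises the barrier, counted from the reactant at its lowest located minimum, by 8.5 kcal/mol; both barriers are in electronic energy in the gas phase.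

Where does the step lead? The path ends on a 16.5 kcal/mol reaction energy in electronic energy between the minima at the two ends of the path at ωB97M-V/def2-TZVP//B3LYP-D3(BJ)/def2-SVP in the gas phase. A second figure is a 6.4 kcal/mol reaction energy in electronic energy between the minima at the two ends of the path at B3LYP-D3(BJ)/def2-SVP in the gas phase. The last figure is a 22.0 kcal/mol reaction energy in electronic energy between the separate, relaxed molecules of the two sides at ωB97M-V/def2-TZVP//B3LYP-D3(BJ)/def2-SVP in the gas phase. The blind forecast of 4.0 kcal/mol for the reaction energy in electronic energy between the separate, relaxed molecules of the two sides at ωB97M-V/def2-TZVP//B3LYP-D3(BJ)/def2-SVP in the gas phase came out 18.0 kcal/mol too low.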